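Let us begin with what is on the board. The diene is `Br[c:1]1[cH:7][cH:8]o[cH:4]1`: a five-membered ring with one oxygen, a bromine on C1, and hydrogens on C7, C8 and C4. The two carbons bonded to the oxygen are C4 and C8, and these are the termini of the diene. C4 is bonded to the bromine-bearing C1, while C8 is bonded to C7, which carries a hydrogen. The dienophile is `CO/[CH:9]=[CH:2]/[N+](=O)[O-]`: C2 bears the nitro group, C9 bears the methoxy group, and the drawing puts the two groups trans across the double bond C2-C9.

Either end of the dienophile can meet either terminus, and that is the fork. The endo para path is drawn as `Br[c:1]1[cH:7][cH:8]o[cH:4]1.CO/[CH:9]=[CH:2]/[N+](=O)[O-]>>CO[C@@H:9]1[C@@H:4]2O[C@@H:8]([CH:7]=[C:1]2Br)[C@H:2]1[N+](=O)[O-]`. There C4-C9 and C8-C2 form. The exo meta path is drawn as `Br[c:1]1[cH:7][cH:8]o[cH:4]1.CO/[CH:9]=[CH:2]/[N+](=O)[O-]>>CO[C@H:9]1[C@@H:8]2O[C@@H:4]([C:1](Br)=[CH:7]2)[C@@H:2]1[N+](=O)[O-]`. There C8-C9 and C4-C2 form. The exo para path makes the bonds of the endo para path, and the endo meta path makes those of the exo meta path. In all four, C7-C1 rises to a double bond, C8-C7 and C1-C4 drop to single bonds, and C2-C9 drops to a single bond.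

What would one expect from these structures alone? The forecaster reasoned that the nitro group would make C9 the most electrophilic carbon of the dienophile. It reasoned that the bromine would enrich the neighbouring C4 over the remote C8. The forecaster expected that C4 would pair with C9, and that both meta paths would lie higher. It thought that an endo nitro group would gain a stabilizing contact with the diene backbone, and that exo would lose it. The forecaster judged that endo should beat exo within each connectivity. It expected that the barriers would rise from endo para through exo para and endo meta to exo meta.

Unless something else is named, barriers are counted from the separated molecules and given in electronic energy, in the gas phase, at ωB97M-V/def2-TZVP//B3LYP-D3(BJ)/def2-SVP. The blind forecast that the barriers would rise in the order the endo para path, the exo para path, the endo meta path and the exo meta path holds as far as the calculation tells them apart: in rising order of the barrier in electronic energy above the separated molecules at ωB97M-V/def2-TZVP//B3LYP-D3(BJ)/def2-SVP in the gas phase: the exo para path, 22.5 kcal/mol, and the endo para path, 22.7 kcal/mol, about the same; the endo meta path, 24.2 kcal/mol, and the exo meta path, 24.3 kcal/mol, about the same.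

We now set the two para paths side by side. The barrier in electronic energy above the separated molecules at ωB97M-V/def2-TZVP//B3LYP-D3(BJ)/def2-SVP in the gas phase of the exo para path and that of the endo para path lie 0.2 kcal/mol apart, which counts as about the same. The exo para path and the endo para path lie too close to name a winner. Across the two connectivities, the barrier in electronic energy above the separated molecules at ωB97M-V/def2-TZVP//B3LYP-D3(BJ)/def2-SVP in the gas phase of the endo meta path lies 1.7 kcal/mol above that of the exo para path. Over all four paths the calculation spans a range of 1.8 kcal/mol between the lowest and the highest value of the barrier in electronic energy above the separated molecules at ωB97M-V/def2-TZVP//B3LYP-D3(BJ)/def2-SVP in the gas phase in the series.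

Now we walk along each path to its transition state, where the reacting atoms form a ring of six atoms. The optimised structure of the endo para path has lengths of 2.29 Å for C8-C2 and 1.89 Å for C4-C9 at the transition state of the endo para path. The exo meta path comes with lengths of 2.00 Å for C8-C9 and 2.15 Å for C4-C2 at the transition state of the exo meta path. The exo para path comes with lengths of 2.14 Å for C8-C2 and 2.07 Å for C4-C9 at the transition state of the exo para path. The endo meta path comes with lengths of 1.91 Å for C8-C9 and 2.26 Å for C4-C2 at the transition state of the endo meta path.

The bond orders are of Wiberg's kind, in the IAO basis, at B3LYP-D3(BJ)/def2-SVP. With that measure on the board, we ask how far the new bonds have come. The two forming bonds have made 48% of their change in bond order on average at the transition state of the endo para path, and the two forming bonds have made 48% of their change in bond order on average at the transition state of the exo meta path. Then the two forming bonds have made 47% of their change in bond order on average at the transition state of the exo para path, and the two forming bonds have made 48% of their change in bond order on average at the transition state of the endo meta path. The transition state is central in all four paths.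

How evenly do the two new bonds progress at each of these structures? In rising order of the synchronicity at the transition state: the endo para path, 0.74, and the endo meta path, 0.78, about the same; the exo meta path, 0.88, and the exo para path, 0.90, about the same. C4-C9 is further along than C8-C2 at the transition state of the endo para path.

Let us look at the far side of the fork. In each product as drawn, the oxygen bridges C4 and C8, and the bromine stays on C1. In rising order of the reaction energy in electronic energy between the separate, relaxed molecules of the two sides at ωB97M-V/def2-TZVP//B3LYP-D3(BJ)/def2-SVP in the gas phase: the exo meta path, -12.9 kcal/mol, and the endo para path, -12.5 kcal/mol, and the exo para path, -12.4 kcal/mol, about the same; the endo meta path, -11.2 kcal/mol.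

One last column goes up beside the barriers we already have. The endo para path has a barrier on the endo para path of 18.9 kcal/mol in electronic energy above the separated molecules at B3LYP-D3(BJ)/def2-SVP in the gas phase. The exo meta path has a barrier on the exo meta path of 21.5 kcal/mol in electronic energy above the separated molecules at B3LYP-D3(BJ)/def2-SVP in the gas phase. The exo para path has a barrier on the exo para path of 19.4 kcal/mol in electronic energy above the separated molecules at B3LYP-D3(BJ)/def2-SVP in the gas phase. The endo meta path has a barrier on the endo meta path of 20.5 kcal/mol in electronic energy above the separated molecules at B3LYP-D3(BJ)/def2-SVP in the gas phase.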